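Start from what sits at the reacting atoms in the drawing: `[CH:5]#[N+:3][CH2-:8].c1coc([C:9]#[CH:6])c1>>c1coc([C:9]2=[CH:6][CH2:8][N:3]=[CH:5]2)c1`. The step drawn here, read from left to right, is a 1,3-dipolar cycloaddition of a nitrile ylide to an alkyne. The ylide `[CH:5]#[N+:3][CH2-:8]` is a chain of three heavy atoms. C5 is its terminal carbon, carrying one hydrogen and a triple bond to N3. N3 holds the formal plus charge and has a single bond to C8, a methylene end that holds the formal minus charge. In `[CH:6]#[C:9]c1ccco1` the alkyne is terminal: C6 carries one hydrogen, and C9 carries the furan ring, attached at the ring carbon next to the ring oxygen. Two bonds form: C5-C9 joins the hydrogen-bearing end of the ylide to the furan-bearing alkyne carbon, and C8-C6 joins the methylene end to the terminal alkyne carbon. The product `[CH:5]1=[N:3][CH2:8][CH:6]=[C:9]1c1ccco1` has a new five-membered ring and carries no formal charges: N3 has a double bond to C5, and C9-C6 is a double bond, with the furan ring on C9 and one hydrogen on C6. Barriers from the separated molecules, in electronic energy, in the gas phase, on geometries optimised at B3LYP-D3(BJ)/def2-SVP. The barrier of this step: 9.9 kcal/mol at B3LYP/def2-SVP; 5.0 kcal/mol at B3LYP-D3(BJ)/def2-SVP; the move, -4.9 kcal/mol. Of its class 143 steps are computed alike: for them that move has a median of -6.3 kcal/mol, and eight of ten lie between -9.1 kcal/mol and -5.2 kcal/mol: this step lies over the upper end of that span. What carries over to a next step computed alike is the barrier at B3LYP/def2-SVP plus the class's median, with an allowance of 2.8 kcal/mol, as an estimate of the barrier at B3LYP-D3(BJ)/def2-SVP: in the class itself that held for eight of ten or more of the steps. Taken as it is, this step's barrier at B3LYP/def2-SVP misses the one at B3LYP-D3(BJ)/def2-SVP by 4.9 kcal/mol; the sum with the median, 3.6 kcal/mol, is 1.4 kcal/mol off, within the allowance; the allowance is the longer of the span's two sides from the median, so a step beyond the end nearer the median can still lie within the allowance. None of the 143 steps counted is this step.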